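The ring of atoms in which the bonds change comes out of the reaction as drawn: `FC(F)(F)[C:8]([CH:5]=[CH2:6])=[O:7].CCO[CH:1]=[CH2:3]>>CCO[C@H:1]1[O:7][C:8](C(F)(F)F)=[CH:5][CH2:6][CH2:3]1`. The step drawn here, read from left to right, is a hetero-Diels-Alder reaction of a heterodiene with an alkene. The heterodiene is `[CH2:6]=[CH:5][C:8](=[O:7])C(F)(F)F`, a chain of four atoms, O7, C8, C5 and C6, with O7 double-bonded to C8 and C5 double-bonded to the methylene end C6. C8 carries the trifluoromethyl group, and C5 carries one hydrogen. The alkene is `[CH2:3]=[CH:1]OCC`, ethyl vinyl ether, in which C1 carries the ethoxy group and one hydrogen and is double-bonded to the methylene end C3. At the saddle point the reacting atoms O7, C8, C5, C6, C3 and C1 form a ring of six atoms, in the endo arrangement. Two bonds form: C6-C3 forms between the two methylene ends, and O7-C1 forms between the oxygen and the ethoxy-bearing carbon. C8-O7, C6-C5 and C3-C1 each drop to a single bond, and C5-C8 rises to a double bond. The product `CCO[C@@H:1]1[CH2:3][CH2:6][CH:5]=[C:8](C(F)(F)F)[O:7]1` is a six-membered ring in which C1 now bears two oxygens, O7 and that of the ethoxy group. Both barriers count from the separated molecules, at B3LYP-D3(BJ)/def2-SVP in the gas phase, with geometries and harmonic frequencies of that level; in this class two molecules meet at the saddle point. A barrier with zero-point energy is the electronic barrier plus the change in the energy that vibrations retain at absolute zero. The electronic barrier of this step, 3.9 kcal/mol, becomes 5.7 kcal/mol with zero-point energy: the correction amounts to +1.8 kcal/mol. +1.7 kcal/mol is the median correction over 153 of the class's steps, and +1.4 kcal/mol to +2.0 kcal/mol holds four in five of them; the step told here lies inside that range. To estimate a further step of this class, add 1.7 kcal/mol to its electronic barrier and expect to be within 0.3 kcal/mol, as for at least four in five counted steps. Here: 5.6 kcal/mol by the sum, 5.7 kcal/mol by the calculation: 0.1 kcal/mol apart, inside the margin. This step's electronic barrier is better taken from ωB97M-V/def2-TZVP, which on the same geometries gives 11.3 kcal/mol.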